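Groups on the reacting atoms, straight off the drawing: `C[C:8]#[N+:2][CH-:4]/[C:9](C)=[N:7]/c1ccc(C#N)cc1>>C[c:8]1[n:2][cH:4][c:9](C)[n:7]1-c1ccc(C#N)cc1`. C8 carries a methyl group, C9 carries another, and N7 carries a phenyl ring with a cyano group para to the nitrogen. C4, between N2 and C9, has one hydrogen.

As drawn, from left to right, this step is a ring closure of a C-imidoyl nitrile ylide to an imidazole.

Left side, atom by atom: the ylide is an open chain, with C8 triply bonded to N2, N2 singly bonded to C4, C4 singly bonded to C9, and C9 doubly bonded to N7. The formal plus charge stands on N2, the formal minus on C4. Right side: a neutral imidazole with no formal charges. The imidazole is a five-membered ring. N7 is the ring nitrogen with the aryl group on it, N2 the ring nitrogen with no substituent, and C8 lies between the two. One bond forms, C8-N7, and it joins the two ends of the chain. In the one Kekulé form that the product allows, C4-C9 rises to a double bond, C9-N7 drops to a single bond, and C8-N2 drops from a triple to a double bond.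

One level serves throughout, B3LYP-D3(BJ)/def2-SVP, and the energies are electronic; the structures are the gas-phase ones throughout, and a solvent model is laid on them in single-point calculations; barriers are heights above the reactant at its lowest located minimum. This step's barrier stands at 1.2 kcal/mol in the gas phase and at 2.3 kcal/mol in a conductor-like polarizable continuum model of acetonitrile, a shift of +1.1 kcal/mol with the change of medium. Among the steps counted for the class, 64 in all, the median shift of the barrier is +0.9 kcal/mol; eight of ten lie between +0.4 kcal/mol and +1.3 kcal/mol; this step, itself counted, lies within that span. For a further step that belongs to this class, the barrier in the conductor-like model of acetonitrile is estimated as the one in the gas phase plus 0.9 kcal/mol, the margin being 0.5 kcal/mol, the span's greatest distance from the median; the margin is on the shift alone, not on how true the continuum model is; more than half of the median shift is margin here (0.5 kcal/mol of 0.9 kcal/mol): the direction carries to a further step, the size much less so. Worked through for this step, 1.2 kcal/mol plus 0.9 kcal/mol equals 2.1 kcal/mol; computed in the conductor-like model of acetonitrile, the barrier is 2.3 kcal/mol, and that leaves 0.2 kcal/mol, inside the margin; the barrier in the gas phase, left as it is, lies 1.1 kcal/mol from the value computed in the conductor-like model of acetonitrile.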